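`C[C:6](C)=[C:5](N)/[C:2](C)=[CH:1]\N`

Look at the reacting carbons, and you find an amino group and a hydrogen on C1, a methyl group on C2, an amino group on C5 and two methyl groups on C6: here is the step as drawn, `C[C:6](C)=[C:5](N)/[C:2](C)=[CH:1]\N>>C[C:6]1(C)[C@:5]2(N)[C@@H:1](N)[C@@:2]21C`. In this step two carbon-carbon bonds form and two carbon-carbon double bonds become single bonds; the steps of its class, steps that start from one molecule, taken from a public data set and computed anew, all share this pattern of bonds between the same elements. Membership goes by the changing bonds and by which of them share an atom, not by what else the molecule bears; the largest member has 9 non-hydrogen atoms. What is the reactant? It is one open-chain diene, and its four reacting carbons run in the order C6, C5, C2, C1, with a double bond at each end of that chain and a single bond in the middle. C1 and C6 are the two end carbons of the chain, and C2 and C5 are the two inner ones. Which bonds change? C5-C1 forms, tying an inner carbon to an end carbon. C2-C6 forms, tying the other inner carbon to the other end carbon. C5-C6 drops to a single bond, and C2-C1 drops to a single bond. What do you find that is new in the product? You find two three-membered rings, one of C1, C2 and C5 and one of C2, C5 and C6, with C2 and C5 common to both. All four carbons are now ring atoms with single bonds alone, each with the groups named at the start. The two barriers are taken from the minimum at the reactant end of the path; one level serves throughout, B3LYP-D3(BJ)/def2-SVP in the gas phase, for geometries and harmonic frequencies too; in this class one molecule passes through the saddle point. Vibrations keep half a quantum each even at absolute zero: the zero-point energy; its change on the way to the saddle point goes into the barrier. With zero-point energy the barrier of this step reads 71.2 kcal/mol, in electronic energy 73.2 kcal/mol: they differ by the correction, -2.0 kcal/mol. In the 45 steps counted for this class the median correction is -1.7 kcal/mol, four in five from -2.5 kcal/mol to -0.2 kcal/mol; this step's correction lies inside that range. A margin of 1.5 kcal/mol around the electronic barrier less 1.7 kcal/mol took in at least four in five of these steps: keep it for a further step. 73.2 kcal/mol less 1.7 kcal/mol leaves 71.5 kcal/mol; computed: 71.2 kcal/mol; the gap, 0.3 kcal/mol, lies inside the margin.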